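On seeing `N=[C:2]=[CH2:5]` next to `[H]/N=[C:7](\ON)[O:8]C`, the forecaster thought of a methoxy group handed over from one carbon to another. The given changes are these: C5-C7 forms, C2-O8 forms, C7-O8 breaks. The four atoms C2, C5, C7 and O8 make up a ring of four at the transition state, and the product is the single molecule `[H]/N=[C:2](\[O:8]C)[CH2:5]/[C:7](=N/[H])ON`.

What would O8 do? The forecaster reasoned that C2 should take up a lone pair of the methoxy oxygen. It expected the new carbon-oxygen contact to be among the more developed features of the saddle point, and it guessed a length for that contact accordingly.

What would become of the old carbon-oxygen bond? The forecaster argued that O8 would turn oxonium-like as it binds to C2. It thought that the imine nitrogen and the neighbouring oxygen on C7 would support positive charge there, so that the breaking bond could be stretched a good deal at the saddle point. Its guess for that length was made in this spirit.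

How high would the barrier be? The forecaster held that the groups on C7 should ease the breaking of the bond and that the nitrogen on C2 should absorb negative charge. It expected the four-membered ring and the charge separation to add cost all the same, and it guessed a barrier between these two pulls.

Where would the saddle point lie? The forecaster judged that the product would be stabilised, and it concluded that the transition state should be central.

Now the geometry. For the three bonds, the calculation gives lengths of 1.66 Å for C5-C7 and 2.01 Å for C2-O8 and 1.58 Å for C7-O8 at the transition state. Of the two carbon-oxygen contacts, C7-O8 at the transition state, 1.58 Å, is shorter than C2-O8, 2.01 Å.

How far has each bond changed? A word on terms: by bond order is meant the Wiberg bond order in the IAO basis, by charge the IAO charge, at B3LYP-D3(BJ)/def2-SVP on the data set's geometries. The calculation finds that C5-C7 has made 75% of its change in bond order at the transition state, that C2-O8 has made 27% of its change in bond order, and that C7-O8 has made 36% of its change in bond order. The guess that the new carbon-oxygen contact would be among the more developed features does not hold: by bond order it is the least advanced of these bonds. For the carbon-carbon bond against the new carbon-oxygen bond, C5-C7 is further along than C2-O8 at the transition state, and at the transition state, C7-O8 is less advanced than C5-C7. Over the ring, the three forming and breaking bonds have made 46% of their change in bond order on average at the transition state, and the calculation gives a synchronicity of 0.69 at the transition state.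

Where does the charge sit? The calculation puts 0.46 e on C7 at the transition state and -0.41 e on O8. On the other partner it puts 0.38 e on C2 and -0.35 e on C5.

What about the energies? On the convention: barriers are counted from the separate reactants, each as the data set optimised it on its own; unless something else is named they are given in electronic energy, in the gas phase, at B3LYP-D3/TZVP. The energies are the RGD1 data set's own, at B3LYP-D3/TZVP; the set assigned the saddle point to this reaction with a trained classifier and reports no path followed from it at a DFT level; bond orders and charges are ours, at B3LYP-D3(BJ)/def2-SVP on the data set's geometries. The calculation gives a barrier of 51.3 kcal/mol in electronic energy at B3LYP-D3/TZVP in the gas phase (above the separate reactants, each as the data set optimised it on its own). For the balance of the two sides it gives a reaction energy of -33.0 kcal/mol in electronic energy at B3LYP-D3/TZVP in the gas phase (between the molecules of the two sides, each as the data set optimised it on its own). For the way back it gives an 84.4 kcal/mol reverse barrier in electronic energy at B3LYP-D3/TZVP in the gas phase (above the product as the data set optimised it on its own).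

The verdicts come guess by guess. On the new carbon-oxygen contact: the blind forecast of 1.95 Å for C2-O8 at the transition state came out 0.06 Å too short, which counts as a hit. On the old one: the forecast of 1.85 Å for C7-O8 came out 0.27 Å too long. On the place of the saddle point: the blind forecast that the transition state would be central holds: the transition state is central. On the height: the blind forecast of 30.0 kcal/mol for the barrier in electronic energy at B3LYP-D3/TZVP in the gas phase (above the separate reactants, each as the data set optimised it on its own) came out 21.3 kcal/mol too low.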